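Start from what sits on the reacting carbons. The diene `[CH2:2]=[C:6](C)/[CH:9]=[CH:7]/C` has a plain methylene end, C2, and a methyl-bearing end, C7; the inner carbon C6 carries another methyl group, while C9 has only hydrogen. The partner `[CH2:5]=[CH:8]C(=O)OC` has a methylene end, C5, and the carbon C8 that bears the ester group. C2-C5 forms and C7-C8 forms, which gives the cyclohexene `COC(=O)[C@@H:8]1[CH2:5][CH2:2][C:6](C)=[CH:9][C@@H:7]1C`, with the methyl group on C7 and the ester group on C8 as neighbours. C2-C6, C9-C7 and C5-C8 each drop to a single bond, and C6-C9 rises to a double bond. The reacting atoms make a ring of six atoms at the saddle point, endo, with the diene s-cis.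

What would one expect with no numbers at hand? The forecaster reasoned that the ester group pulls electrons from the alkene and that the two methyl groups push electrons into the diene, so the barrier should sit below that of an unsubstituted pair. It expected the methyl group on C7 to add something back, since the second new bond would join two substituted carbons. For the reaction energy the forecaster reasoned that two pi bonds are traded for two sigma bonds, so the step should release plenty of energy, and it thought that the lost conjugation of the acrylate would temper the gain.

Convention for these notes: what follows is electronic energy at ωB97M-V/def2-TZVP on geometries from B3LYP-D3(BJ)/def2-SVP in the gas phase wherever nothing else is named, with each barrier counted from the separated molecules. For the climb to the saddle point the calculation gives a barrier in electronic energy above the separated molecules at ωB97M-V/def2-TZVP//B3LYP-D3(BJ)/def2-SVP in the gas phase that comes to 15.5 kcal/mol. On that height, the blind forecast of 22.0 kcal/mol for the barrier in electronic energy above the separated molecules at ωB97M-V/def2-TZVP//B3LYP-D3(BJ)/def2-SVP in the gas phase came out 6.5 kcal/mol too high. The ring closure itself ends with a -45.5 kcal/mol reaction energy in electronic energy between the separate, relaxed molecules of the two sides at ωB97M-V/def2-TZVP//B3LYP-D3(BJ)/def2-SVP in the gas phase. The blind forecast of -38.0 kcal/mol for the reaction energy in electronic energy between the separate, relaxed molecules of the two sides at ωB97M-V/def2-TZVP//B3LYP-D3(BJ)/def2-SVP in the gas phase came out 7.5 kcal/mol too high.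

Now the same saddle point in other kinds of energy. As a first correction, going from electronic energy to electronic energy with zero-point energy at B3LYP-D3(BJ)/def2-SVP in the gas phase raises the barrier, counted from the separated molecules, by 1.5 kcal/mol. Next, going from electronic energy to enthalpy at B3LYP-D3(BJ)/def2-SVP in the gas phase moves the barrier, counted from the separated molecules, by 0.8 kcal/mol, which counts as about the same. With the entropy term in, going from electronic energy to free energy (harmonic, 1 atm) at B3LYP-D3(BJ)/def2-SVP in the gas phase raises the barrier, counted from the separated molecules, by 14.7 kcal/mol. Treating the low modes after Grimme leaves a barrier in free energy (low modes after Grimme, 1 atm) above the separated molecules at ωB97M-V/def2-TZVP//B3LYP-D3(BJ)/def2-SVP in the gas phase that comes to 30.8 kcal/mol. The standard state of a free energy for dissolved species is a fixed reference concentration of each solute in place of a reference gas pressure. With that change made, I get a barrier in free energy (low modes after Grimme, 1 M) above the separated molecules at ωB97M-V/def2-TZVP//B3LYP-D3(BJ)/def2-SVP in the gas phase that comes to 28.9 kcal/mol.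

Then the level of theory: keeping the structures of the saddle point and of the minima on both sides as B3LYP-D3(BJ)/def2-SVP gave them, the barrier in electronic energy above the separated molecules in the gas phase is 7.6 kcal/mol at B3LYP-D3(BJ)/def2-SVP, 14.8 kcal/mol at M06-2X/def2-TZVP, 11.7 kcal/mol at ωB97X-D/def2-SVP and 15.5 kcal/mol at ωB97M-V/def2-TZVP. Against the level of the geometry, set against B3LYP-D3(BJ)/def2-SVP, M06-2X/def2-TZVP//B3LYP-D3(BJ)/def2-SVP raises the barrier, counted from the separated molecules, by 7.2 kcal/mol, both in electronic energy in the gas phase. Likewise, set against B3LYP-D3(BJ)/def2-SVP, ωB97X-D/def2-SVP//B3LYP-D3(BJ)/def2-SVP raises the barrier, counted from the separated molecules, by 4.1 kcal/mol, both in electronic energy in the gas phase.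

Finally the medium. For the nonpolar case, going from the gas phase to a conductor-like polarizable continuum model of toluene at B3LYP-D3(BJ)/def2-SVP, in electronic energy, moves the barrier, counted from the separated molecules, by 0.4 kcal/mol, which counts as about the same. For the polar case, going from the gas phase to a conductor-like polarizable continuum model of acetonitrile at B3LYP-D3(BJ)/def2-SVP, in electronic energy, moves the barrier, counted from the separated molecules, by 0.6 kcal/mol, which counts as about the same.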